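Let us start with what is drawn. The diene `CO[C:4]1=[CH:6][CH:1]=[CH:2]C1` is a five-membered ring, and its methoxy group stands on C4, one of the two ends of the diene; the other end, C2, carries only hydrogen. The alkene `N#C/[CH:7]=[CH:8]/C#N` has a cyano group on C7 and another on C8, on opposite sides of the double bond. C4-C7 forms and C2-C8 forms, and the product is `CO[C@@]12C=C[C@@H](C1)[C@H](C#N)[C@H]2C#N`, with the methoxy group at a bridgehead. At the saddle point the reacting atoms make a ring of six.

How high is the climb? The forecaster reasoned that the methoxy group pushes electrons into the diene while the forecaster thought the two cyano groups pull them out of the alkene. The frontier orbitals should then lie close. The forecaster argued that a ring-bound diene pays nothing to reach its reactive shape. For the reaction energy, the forecaster reasoned that two pi bonds turn into two sigma bonds, which should release much energy. It reasoned that the bicyclic frame and the lost conjugation of the oxygen take some of that back.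

Before we write any value on the board, the convention: energies are given in electronic energy at ωB97M-V/def2-TZVP//B3LYP-D3(BJ)/def2-SVP in the gas phase, unless something else is named, and a barrier is counted from the separated molecules. For the saddle point the calculation finds an 8.4 kcal/mol barrier in electronic energy above the separated molecules at ωB97M-V/def2-TZVP//B3LYP-D3(BJ)/def2-SVP in the gas phase. On this height, the blind forecast of 13.0 kcal/mol for the barrier in electronic energy above the separated molecules at ωB97M-V/def2-TZVP//B3LYP-D3(BJ)/def2-SVP in the gas phase was 4.6 kcal/mol too high. Across the whole step we have a -29.7 kcal/mol reaction energy in electronic energy between the separate, relaxed molecules of the two sides at ωB97M-V/def2-TZVP//B3LYP-D3(BJ)/def2-SVP in the gas phase. The blind forecast of -30.0 kcal/mol for the reaction energy in electronic energy between the separate, relaxed molecules of the two sides at ωB97M-V/def2-TZVP//B3LYP-D3(BJ)/def2-SVP in the gas phase was 0.3 kcal/mol too low, which counts as a hit.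

Now we walk the same saddle point through the kinds of energy. With the vibrations' ground level counted in, going from electronic energy to electronic energy with zero-point energy at B3LYP-D3(BJ)/def2-SVP in the gas phase raises the barrier, counted from the separated molecules, by 1.7 kcal/mol. One rung on, going from electronic energy to enthalpy at B3LYP-D3(BJ)/def2-SVP in the gas phase moves the barrier, counted from the separated molecules, by 1.0 kcal/mol, which counts as about the same. The next rung is the weighty one: going from electronic energy to free energy (harmonic, 1 atm) at B3LYP-D3(BJ)/def2-SVP in the gas phase raises the barrier, counted from the separated molecules, by 14.4 kcal/mol. That leaves us with a 22.8 kcal/mol barrier in free energy (harmonic, 1 atm) above the separated molecules at ωB97M-V/def2-TZVP//B3LYP-D3(BJ)/def2-SVP in the gas phase.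

The treatment of low modes after Grimme lets each vibration's entropy lie between that of a harmonic oscillator and that of a free rotor, closer to the rotor the softer the vibration, while zero-point energy and enthalpy stay harmonic. Treated this way, the same saddle point shows a 23.3 kcal/mol barrier in free energy (low modes after Grimme, 1 atm) above the separated molecules at ωB97M-V/def2-TZVP//B3LYP-D3(BJ)/def2-SVP in the gas phase. Last we change the standard state, and the board ends with a 21.4 kcal/mol barrier in free energy (low modes after Grimme, 1 M) above the separated molecules at ωB97M-V/def2-TZVP//B3LYP-D3(BJ)/def2-SVP in the gas phase.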